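A: Take this step: `COc1cccc([C:5]#[N+:7][N-:3]/[CH:1]=[CH:8]/C)c1>>COc1cccc([C:5]2=[N:7][N:3]=[CH:1][C@@H:8]2C)c1`. C5 carries the aryl ring with its methoxy group and is triply bonded to N7, which bears the formal plus charge. N3 bears the formal minus charge and is joined to C1, which has a hydrogen and is double-bonded to C8. C8 carries the methyl group.

B: Which bonds have to change?

A: C5-C8 forms, and a five-membered ring of C5, N7, N3, C1 and C8 closes. N3-C1 rises to a double bond and C1-C8 drops to a single bond. C5-N7 is triple in the reactant as drawn and double in the product. As drawn, from left to right, this step is a 1,5-electrocyclisation of an N-vinyl nitrile imine.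

B: Where was the geometry found, and how high is the barrier there?

A: The saddle point and the minima on both sides were optimised at B3LYP-D3(BJ)/def2-SVP; every other level here is a single point on those geometries. Unless the sentence names something else, read every energy as electronic energy at B3LYP-D3(BJ)/def2-SVP in the gas phase and every barrier as measured from the reactant at its lowest located minimum. The step faces a 17.6 kcal/mol barrier in electronic energy above the reactant at its lowest located minimum at B3LYP-D3(BJ)/def2-SVP in the gas phase. The product end stands at a -37.0 kcal/mol reaction energy in electronic energy between the reactant and the product, each at its lowest located minimum at B3LYP-D3(BJ)/def2-SVP in the gas phase.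

B: And with the dispersion term taken off?

A: Then the step faces a 19.8 kcal/mol barrier in electronic energy above the reactant at its lowest located minimum at B3LYP/def2-SVP//B3LYP-D3(BJ)/def2-SVP in the gas phase. The product end comes to a -33.4 kcal/mol reaction energy in electronic energy between the reactant and the product, each at its lowest located minimum at B3LYP/def2-SVP//B3LYP-D3(BJ)/def2-SVP in the gas phase. At B3LYP-D3(BJ)/def2-SVP, in electronic energy, the D3(BJ) dispersion term lowers the barrier, counted from the reactant at its lowest located minimum, by 2.2 kcal/mol.

B: What does a change of basis set give, with the dispersion term kept?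

A: The calculation has a 14.5 kcal/mol barrier in electronic energy above the reactant at its lowest located minimum at B3LYP-D3(BJ)/6-31G(d)//B3LYP-D3(BJ)/def2-SVP in the gas phase. Beside it stands a -41.8 kcal/mol reaction energy in electronic energy between the reactant and the product, each at its lowest located minimum at B3LYP-D3(BJ)/6-31G(d)//B3LYP-D3(BJ)/def2-SVP in the gas phase. Going from B3LYP-D3(BJ)/def2-SVP to B3LYP-D3(BJ)/6-31G(d)//B3LYP-D3(BJ)/def2-SVP, in electronic energy in the gas phase, lowers the barrier, counted from the reactant at its lowest located minimum, by 3.1 kcal/mol.

B: And a second functional on the original basis set?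

A: There the step shows a 17.8 kcal/mol barrier in electronic energy above the reactant at its lowest located minimum at PBE0-D3(BJ)/def2-SVP//B3LYP-D3(BJ)/def2-SVP in the gas phase. For the product end it shows a -41.3 kcal/mol reaction energy in electronic energy between the reactant and the product, each at its lowest located minimum at PBE0-D3(BJ)/def2-SVP//B3LYP-D3(BJ)/def2-SVP in the gas phase. Going from B3LYP-D3(BJ)/def2-SVP to PBE0-D3(BJ)/def2-SVP//B3LYP-D3(BJ)/def2-SVP, in electronic energy in the gas phase, moves the barrier, counted from the reactant at its lowest located minimum, by 0.2 kcal/mol: the two values count as about the same.

B: That leaves two levels, each with a new functional and a new basis set. What do they give?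

A: One has a 14.8 kcal/mol barrier in electronic energy above the reactant at its lowest located minimum at ωB97X-D/6-311+G(d,p)//B3LYP-D3(BJ)/def2-SVP in the gas phase, and for the product end a -47.5 kcal/mol reaction energy in electronic energy between the reactant and the product, each at its lowest located minimum at ωB97X-D/6-311+G(d,p)//B3LYP-D3(BJ)/def2-SVP in the gas phase. Going from B3LYP-D3(BJ)/def2-SVP to ωB97X-D/6-311+G(d,p)//B3LYP-D3(BJ)/def2-SVP, in electronic energy in the gas phase, lowers the barrier, counted from the reactant at its lowest located minimum, by 2.8 kcal/mol. The other has a 13.3 kcal/mol barrier in electronic energy above the reactant at its lowest located minimum at ωB97M-V/def2-TZVP//B3LYP-D3(BJ)/def2-SVP in the gas phase, and for the product end a -49.7 kcal/mol reaction energy in electronic energy between the reactant and the product, each at its lowest located minimum at ωB97M-V/def2-TZVP//B3LYP-D3(BJ)/def2-SVP in the gas phase. Going from B3LYP-D3(BJ)/def2-SVP to ωB97M-V/def2-TZVP//B3LYP-D3(BJ)/def2-SVP, in electronic energy in the gas phase, lowers the barrier, counted from the reactant at its lowest located minimum, by 4.3 kcal/mol.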